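The forecaster's first thought on seeing `c12c(c(NCCn3nnc(c3)-c3cc(c([C:1]#[CH:3])cc3)F)ccn2)ccc(Cl)c1.c1cc(ccc1F)C[N:7]=[N+:6]=[N-:8]>>c1(Cl)ccc2c(c1)nccc2NCCn1cc(nn1)-c1ccc(-[c:1]2[cH:3][n:8][n:6][n:7]2Cc2ccc(cc2)F)c(c1)F` was that the azide and the alkyne would both have to bend away from linearity, and that this bending should be the main cost of the barrier. The forecaster was given the drawings, the bonds that change, the method and the questions, and no number.

This is a cycloaddition of an azide to a terminal alkyne that gives the 1,5-triazole.

Which atoms join? In the drawn product C3 is bonded to N8 and C1 to N7. C1 bears the aryl ring with its fluorine, C3 bears a hydrogen, and N7 bears the methylene of the fluorobenzyl group. N8 is the terminal nitrogen of the azide.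

How high should the barrier be? The forecaster judged the alkyne to be only mildly activated. The forecaster reasoned that the ortho fluorine and the para triazole would lower the alkyne's acceptor orbital slightly. It expected the benzyl group on the azide to have little effect. The forecaster reasoned that a large partner could gain stabilisation through contact with the extended ring system, and that some of it should be lost at the saddle point. It thought that placing the benzyl group next to the aryl ring would cost a little.

How should the two new bonds compare at the transition state? The forecaster reasoned that the unencumbered terminal N8 would attack the unsubstituted carbon C3, and that C3-N8 should be the shorter of the two. It thought that the aryl ring would stabilise charge building at C1. It expected the join between the substituted N7 and the aryl-bearing C1 to be the longer bond.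

Now the height of the step. Here, the scale is gas-phase electronic energy, from the complex of the two partners. Behind the geometries and energies stands OrbMol v2, which is a neural network potential. The potential mimics ωB97M-V/def2-TZVPD. Geometries and energies both include a correction from a small network trained on like steps at the potential's target DFT level. The step carries a 24.5 kcal/mol barrier. The blind forecast of 23.0 kcal/mol for the barrier lay 1.5 kcal/mol too low. The start is one located arrangement of the partners, in one conformer, which need not be the lowest.

How do the two sides of the step compare? The drawn step comes with a reaction energy of -69.1 kcal/mol from one end of the path to the other.

What does the transition state look like, bond by bond? Throughout, GFN2-xTB provided the Wiberg bond orders and the charges. For the new bonds the saddle point has C3-N8 with a bond order of 0.31 at the saddle point and C1-N7 with a bond order of 0.23. Within the two partners it has C3-C1 with a bond order of 2.52, N7-N6 with a bond order of 1.48 and N6-N8 with a bond order of 2.05.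

What remains is the lengths of the new bonds. The product has a C3-N8 length of 1.35 Å at the product end and C1-N7 at 1.35 Å in the path's last minimum. On the alkyne's terminal carbon, the saddle point has a C3-N8 separation of 2.10 Å at the saddle point. The guess of 2.00 Å for C3-N8 ended up 0.10 Å too short. The aryl-bearing carbon shows a C1-N7 length of 2.15 Å at the saddle. The forecast of 2.25 Å for C1-N7 proved 0.10 Å too long.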